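The forecaster could see the drawn structures, the list of bonds that change, the level of theory and the medium; no computed energy, length or bond order was available to it. The reactant `C/[CH:4]=[C:6](N)\[C:5](O)=[CH:7]/N` is an open chain in which C4, C6, C5 and C7 follow one another. C4 carries a methyl group, C6 an amino group, C5 a hydroxy group and C7 a second amino group. In the product `C[C@@H:4]1[C@@H:7](N)[C:5](O)=[C:6]1N` the two ends of this chain are joined, so a ring of four carbon atoms closes. C7-C4 forms as a new single bond. C5-C7 drops to a single bond, C6-C4 drops to a single bond, and C5-C6 rises to a double bond.

The forecaster reasoned that turning an open conjugated chain into a four-membered ring should cost energy. It reasoned that the two amino groups and the hydroxy group would stabilize the open chain by delocalization. The forecaster argued that the amino group on C7 would leave conjugation in the ring, which it thought would favour the open form and should make the closure harder. From this a high barrier was expected. The forecaster held that a step costing energy should have a transition state lying toward the product. It therefore expected the ends of the chain to be close to each other at the saddle point and guessed a late transition state.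

On the course of the reaction the calculation finds that the path has a single stage. The geometry comes next: the calculation gives C7-C4 measuring 2.31 Å at the transition state, and the path ends with C7-C4 measuring 1.59 Å at the product end of the path. For the electronic picture, the charges are IAO charges and the bond orders are of Wiberg's kind, in the IAO basis, at B3LYP-D3(BJ)/def2-SVP. At the saddle point the calculation gives C7-C4 with a bond order of 0.47 at the transition state and C5-C6 with a bond order of 1.42. The two former double bonds appear as C5-C7 with a bond order of 1.25 and C6-C4 with a bond order of 1.24. By this count, C7-C4 has made 48% of its change in bond order. The ends of the chain can also be followed by their charges. The calculation gives a charge of -0.11 e on C7 at the reactant end of the path and a charge of -0.24 e on C4. At the saddle point it gives a charge of -0.04 e on C7 at the transition state and a charge of -0.21 e on C4.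

The remaining question is how high the saddle point lies. As a convention, barriers are counted from the minimum at the reactant end of the path; unless something else is named they are given in electronic energy, in the gas phase, at ωB97M-V/def2-TZVP//B3LYP-D3(BJ)/def2-SVP. The calculation gives a 48.2 kcal/mol barrier in electronic energy above the minimum at the reactant end of the path at ωB97M-V/def2-TZVP//B3LYP-D3(BJ)/def2-SVP in the gas phase. For the whole step it gives a reaction energy of 1.7 kcal/mol in electronic energy between the minima at the two ends of the path at ωB97M-V/def2-TZVP//B3LYP-D3(BJ)/def2-SVP in the gas phase.

The guesses can now be taken one at a time. On the height of the climb, the blind forecast of 40.0 kcal/mol for the barrier in electronic energy above the minimum at the reactant end of the path at ωB97M-V/def2-TZVP//B3LYP-D3(BJ)/def2-SVP in the gas phase came out 8.2 kcal/mol too low. On the distance between the chain ends, the blind forecast of 2.15 Å for C7-C4 at the transition state came out 0.16 Å too short. On the place of the saddle point along the path, the blind forecast that the transition state would be late does not hold: the saddle point is central.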